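Study note to self, on one step with a lot moving in it.

The forecaster reasoned from the structures, the changing bonds, the level and the medium alone, and it reasoned with no number of the calculation in hand. Partner A is `C=[C:1]([CH:4]=[O:5])[CH2:9]C`, which bears C1, C4, O5 and C9, and partner B is `N[OH:2]`, which bears O2 and H2. Reading the drawings: O2 ends up on C1, C9 moves from C1 over to C4, and H2 passes from O2 to O5. So C4-C9, C1-O2 and O5-H2 form, C9-C1 and O2-H2 break, and C4-O5 drops to a single bond. The methylene end stays on C1 and the nitrogen stays on O2.

The forecaster reasoned that one transition state would have to carry the alkyl shift, the oxygen addition and the proton transfer at once. It reasoned that the ethyl group would be a poor migrating group, because a saturated primary carbon could not stabilise the positive charge developing on it. It argued that the shift would have no cationic assistance. The alkene addition was expected to be forced, and the proton relay should run through a tight cycle. The forecaster concluded that the barrier should be well above what simple pericyclic or addition steps cost. The transition state was expected to be late. C9-C1 should be stretched into a bridging geometry at that point, and O5-H2 should already be well developed.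

Now the calculation. The structure located between the two ends has a single imaginary frequency of 412i cm-1. Convention for everything below: barriers are counted from the separated molecules; unless something else is named they are given in electronic energy, in the gas phase, at ωB97M-V/def2-TZVP//B3LYP-D3(BJ)/def2-SVP. For the height of this step, the barrier in electronic energy above the separated molecules in the gas phase, always with the saddle point and the minima on both sides as optimised at B3LYP-D3(BJ)/def2-SVP, comes to 76.6 kcal/mol at B3LYP-D3(BJ)/def2-SVP, 78.1 kcal/mol at M06-2X/def2-TZVP and 78.5 kcal/mol at ωB97M-V/def2-TZVP. The blind forecast of 62.0 kcal/mol for the barrier in electronic energy above the separated molecules at ωB97M-V/def2-TZVP//B3LYP-D3(BJ)/def2-SVP in the gas phase came out 16.5 kcal/mol too low.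

Who pays for the climb? The electronic distortion energy of partner B at B3LYP-D3(BJ)/def2-SVP in the gas phase, 7.7 kcal/mol, is smaller than that of partner A, 95.0 kcal/mol. Against that stands an electronic interaction energy of -26.1 kcal/mol between the two distorted partners at the transition state at B3LYP-D3(BJ)/def2-SVP in the gas phase. For the frontier orbitals of the two partners, the gap from the HOMO of partner B to the LUMO of partner A at B3LYP-D3(BJ)/def2-SVP, 5.0 eV, is smaller than the gap from the HOMO of partner A to the LUMO of partner B at B3LYP-D3(BJ)/def2-SVP, 8.1 eV.

On to the geometry, starting with the proton. Its old bond opens with O2-H2 at 0.98 Å at the reactant end of the path and reaches O2-H2 at 1.00 Å at the transition state. Its new bond finishes with O5-H2 at 0.97 Å at the product end of the path, and the path passes through O5-H2 at 1.66 Å at the transition state. The forecast of 1.25 Å for O5-H2 came out 0.41 Å too short.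

Then the carbon that moves. The bond it leaves opens with C9-C1 at 1.51 Å at the reactant end of the path and reaches C9-C1 at 2.15 Å at the transition state. For this carbon-carbon bond, the forecast of 2.05 Å for C9-C1 came out 0.10 Å too short, which counts as a hit. The two remaining forming bonds finish with C4-C9 at 1.52 Å at the product end of the path and C1-O2 at 1.38 Å. On the way they pass through C4-C9 at 1.77 Å at the transition state and C1-O2 at 2.44 Å.

Bookkeeping for what comes next: charges are IAO charges and bond orders are Wiberg bond orders in the IAO basis, at B3LYP-D3(BJ)/def2-SVP. The carbon skeleton has a bond order of 0.59 for C4-C9 at the transition state and a bond order of 0.30 for C9-C1. The proton's two bonds have a bond order of 0.73 for O2-H2 and a bond order of 0.14 for O5-H2. The two remaining bonds have a bond order of 0.12 for C1-O2 and a bond order of 1.30 for C4-O5.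

Now the progress, bond by bond. C9-C1 has covered 71% of the way to its product bond order. C4-C9 has covered 59% of the way to its product bond order. C1-O2 has covered 11% of the way to its product bond order. For the proton, along the path O5-H2 and O2-H2 change together. Across the step, the several forming and breaking bonds have made 33% of their change in bond order on average at the transition state. As to where the saddle point stands on the path, the blind forecast that the transition state would be late does not hold: the transition state is early.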